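`Oc1ccc(/C=C/c2ccc([C:2](=[O:4])[N:7]3[CH2:1][CH2:6][CH:9]([CH3:3])[CH2:8][CH2:5]3)cc2)cc1O`

Rings first: a benzene ring bearing a pair of neighbouring hydroxyl groups is joined through an alkene bridge to a second benzene ring, and that second ring is joined through carbonyl C2 to N7 of a piperidine ring, which carries methyl C3 on C9.

`Oc1ccc(/C=C/c2ccc([C:2](=[O:4])[N:7]3[CH2:1][CH2:6][CH:9]([CH3:3])[CH2:8][CH2:5]3)cc2)cc1O`

No bond forms or breaks: this is a piperidine ring passing out of its chair. The atoms that move are C8-C5-N7-C1-C6-C9, which is the whole ring, with C9 at the far end from N7. In the chair, C3 on C9 is axial. From the chair the ring moves to a twist-boat. A neural network potential named OrbMol v2 yielded both energies and geometries.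

The forecaster, given only the drawing and the motion, began from the methyl group. It judged the starting chair already strained, with C3 pressing against the axial hydrogens on its own face of the ring, and it reckoned that much of this strain would be released on twisting as C3 splayed outward. N7 was read as an amide nitrogen held almost flat by conjugation with the carbonyl, which gave the ring a flattened end whose torsions cost less to distort than those of a plain saturated ring. The amide plane had to stay intact, and the forecaster therefore placed the eclipsing at the top of the climb mainly around the C9 end. The benzene rings, the alkene bridge and the hydroxyl groups were treated as remote spectators, apart from small changes in the twist of the amide against the ring. Starting from a cyclohexane-like ring, it took something off the barrier for the flat nitrogen and a little more for partly released axial strain, and it took the lost axial penalty off the energy of the parent twist form for the end point.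

Now the calculation. The potential imitates ωB97M-V/def2-TZVPD. The path was followed over a single saddle point. Counting starts at the starting form, with gas-phase electronic energy. The calculation gives a 7.2 kcal/mol barrier. The path was followed from one initial conformer. The guess of 9.0 kcal/mol for the barrier was 1.8 kcal/mol too high. The end lies 3.9 kcal/mol above the start. For the end minus the start the forecast came to 3.5 kcal/mol, 0.4 kcal/mol too low. The same path holds a barrier of 3.3 kcal/mol for the way back.

Next, the geometry along the way. The total pucker of the ring is 0.56 Å in the chair, 0.59 Å in the transition state and 0.75 Å in the twist-boat. The angle sum at N7 is about 355° in the chair, 360° in the transition structure and about 355° in the twist-boat. The departure from flat about N7-C2 is about 10° in the transition state.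

For your file, whether this chair is the lower of the two was not computed. Keep that in mind when you sketch relatives of this molecule. This is the first leg of a ring inversion; the way on to the other chair was not computed.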